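What could a forecaster see here, and what could it not? It had the drawn reaction, `[H]/N=[CH:7]\[CH:2](O)/[N:6]=[N:1]/C>>[H]/N=[CH:7]\[N:1](C)/[N:6]=[CH:2]/O`, with the bonds that change, the level and the medium, and it had no number of the calculation. The drawing settles a good deal. In the reactant, C2 carries a hydroxyl group and is bonded to C7, the imine carbon, and to N6. A nitrogen-nitrogen double bond joins N6 to N1, and N1 carries a methyl group. Across the arrow, C7-N1 forms and C2-C7 breaks, while C2-N6 rises to a double bond and N6-N1 drops to a single bond. The hydroxyl group stays on C2 and the methyl group stays on N1, so C7 simply moves from C2 to N1. At the transition state, C2, C7, N1 and N6 form a ring of four atoms. The drawing cannot show how high the climb is, how long the two stretched bonds are at the saddle point, or where along the path that saddle point lies.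

On those three matters there are only expectations. The forecaster reasoned that this would be a shift of a carbon fragment across a three-atom unit. The forecaster pictured C7 bridging C2 and N1 at once in a four-center arrangement. The forecaster argued that orbital symmetry would offer such a migration no help. It reasoned that the planar migrating carbon could not easily use the inverting route. The forecaster concluded that the shift should find no easy path. The substituents should then soften the barrier. The forecaster reasoned that the hydroxyl group would stabilise any positive character developing at C2. It reasoned that the imine would make C7 electrophilic. It assumed that the methyl group would slightly raise the nucleophilicity of N1. For the geometry, the forecaster expected a fairly symmetric bridge. It expected C2-C7 and C7-N1 to be stretched to a similar extent, with the breaking bond a little the longer. It assumed that a carbon-carbon bond would be the weaker to stretch. The forecaster concluded that two partial bonds of similar extension would place the transition state centrally.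

Each of these needs checking. Does a single saddle point join the two ends? The path runs in one stage, and the saddle point has a single imaginary frequency of 812i cm-1. Which bonds carry that motion? Of the stretching of the two forming and breaking bonds in the imaginary mode, C2-C7 makes up 55%.

How high does the saddle point stand? That question needs a convention: the level is ωB97M-V/def2-TZVP//B3LYP-D3(BJ)/def2-SVP in the gas phase and the energies are given in electronic energy, unless something else is named; a barrier is counted from the minimum at the reactant end of the path. Keeping the structures of the saddle point and of the minima on both sides as B3LYP-D3(BJ)/def2-SVP gave them, the barrier in electronic energy above the minimum at the reactant end of the path in the gas phase is 63.7 kcal/mol at B3LYP-D3(BJ)/def2-SVP, 70.2 kcal/mol at M06-2X/def2-TZVP and 69.9 kcal/mol at ωB97M-V/def2-TZVP. The blind forecast of 42.0 kcal/mol for the barrier in electronic energy above the minimum at the reactant end of the path at ωB97M-V/def2-TZVP//B3LYP-D3(BJ)/def2-SVP in the gas phase lies 27.9 kcal/mol under the calculated value. And how do the two ends of the path compare? They are separated by a reaction energy in electronic energy between the minima at the two ends of the path at ωB97M-V/def2-TZVP//B3LYP-D3(BJ)/def2-SVP in the gas phase that comes to -10.1 kcal/mol.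

The bridge itself comes next. How long is the breaking bond? The reactant has a C2-C7 distance of 1.53 Å at the reactant end of the path, and the saddle point has a C2-C7 distance of 1.97 Å at the transition state. The forecast of 2.05 Å for C2-C7 is 0.08 Å longer than the calculated value and counts as a hit. And the bond that replaces it? The product has a C7-N1 distance of 1.39 Å at the product end of the path, and the saddle point has a C7-N1 distance of 1.78 Å at the transition state. The forecast of 1.98 Å for C7-N1 is 0.20 Å longer than the calculated value.

A length at one point still leaves a question open: how much of each change has happened there? Answering it requires bond orders. Charges are IAO charges and bond orders are Wiberg bond orders in the IAO basis, at B3LYP-D3(BJ)/def2-SVP. The saddle point has C7-N1 with a bond order of 0.59 at the transition state and C2-C7 with a bond order of 0.47. The ring also holds C2-N6 with a bond order of 1.23 and N6-N1 with a bond order of 1.53. Measured against the two ends of the path, C7-N1 stands at 51% of its change in bond order, and C2-C7 stands at 51% of its change in bond order. C7-N1 and C2-C7 are about equally far along at the transition state. The blind forecast that the transition state would be central holds: this is a central transition state.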